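`CC[S@:5]([CH2:9][CH3:4])=[N:3]C(=O)c1ccco1`

Question: which bonds change in the step drawn below, and where does its computed barrier stand in its class?

Sulfur S5 bears two ethyl groups and a double bond to N3, and N3 bears a carbonyl group whose carbon is joined to a furan ring at the ring carbon beside the oxygen: `CC[S@:5]([CH2:9][CH3:4])=[N:3]C(=O)c1ccco1>>[CH2:4]=[CH2:9].CC[S:5][NH:3]C(=O)c1ccco1`. The step drawn here, read from left to right, is a syn elimination of a sulfilimine over five centres, the nitrogen taking the beta hydrogen, giving an alkene and a sulfenamide.

One ethyl group reacts: C9 is its methylene carbon, bonded to S5, and C4 is its methyl carbon, which carries H4. H4 passes from C4 to N3: H4-C4 breaks and H4-N3 forms. C9-S5 breaks, and C4-C9 rises to a double bond. The product `[CH2:4]=[CH2:9]` is ethene, with C4 and C9 as its two carbons. In the other product, `CC[S:5][NH:3]C(=O)c1ccco1`, S5 is singly bonded to N3 and has two bonds as drawn. N3 there has three partners: S5, the former H4 and the carbonyl carbon.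

A solvent model enters by single points alone, on the geometries optimised in the gas phase; the zero of every barrier is the reactant at its lowest located minimum; every barrier here is an electronic energy at B3LYP-D3(BJ)/def2-SVP. The barrier of this step is 23.9 kcal/mol in the gas phase, 27.8 kcal/mol in a conductor-like polarizable continuum model of acetonitrile, and the shift is +3.9 kcal/mol. Looking at all 75 counted steps of this class, the barrier shifts by a median of +3.2 kcal/mol, in eight of ten steps by +1.2 kcal/mol to +4.6 kcal/mol; this step belongs to those counted and lies within that span. Turning to a further step of this class, the class's rule gives that step's barrier in the conductor-like model of acetonitrile as the one in the gas phase plus 3.2 kcal/mol, plus or minus 2.0 kcal/mol (so far does the span reach from its median); the margin is on the shift alone, not on how true the continuum model is; the margin of this class is larger than half of its median shift (2.0 kcal/mol against 3.2 kcal/mol): in eight of ten counted steps the barrier shifts the same way, by +1.2 kcal/mol at one end and +4.6 kcal/mol at the other. Taking this step as the case, 23.9 kcal/mol plus 3.2 kcal/mol is 27.1 kcal/mol, beside 27.8 kcal/mol computed in the conductor-like model of acetonitrile; the gap, 0.7 kcal/mol, lies inside the margin; the barrier in the gas phase, left as it is, lies 3.9 kcal/mol from the value computed in the conductor-like model of acetonitrile. With the geometries unchanged, a better level, ωB97M-V/def2-TZVP, gives this step a gas-phase barrier of 35.5 kcal/mol.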